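In `CC(=O)OC[CH2:1][C:8](=[O:4])[N-:7][N+:6](C)(C)C>>CC(=O)OC[CH2:1][N:7]=[C:8]=[O:4].C[N:6](C)C`, C1-N7 has to form while C1-C8 and N7-N6 have to break. The step drawn here, read from left to right, is a Curtius-type rearrangement of an N-acyl aminimide, the carbon group passing from the acyl carbon to nitrogen as the tertiary amine leaves.

Start with what sits around those atoms. C8 is a carbonyl carbon, double-bonded to O4 and single-bonded to C1 and N7. N7 carries the formal negative charge and N6 the formal positive charge, with three methyl groups on N6. C1 is a methylene carbon, and the next carbon along the chain holds the oxygen of the ester group. On the product side, C8 keeps just N7 and O4 as neighbours, and C8-N7 rises to a double bond. N6 leaves as the neutral tertiary amine `CN(C)C`.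

Anyone planning around this step has three questions. Does N6 leave in a stage of its own, with C1 moving over afterwards, or does it all happen in one motion? Which of the three bonds has come furthest at the top of the path? And how big is the climb?

On the first question, along the path the bonds change in one stage. The reactant has a C1-C8 distance of 1.53 Å at the reactant end of the path and an N7-N6 distance of 1.47 Å. The saddle point, with a single imaginary frequency of 585i cm-1, has C1-N7 at 2.01 Å and C1-C8 at 1.81 Å and N7-N6 at 2.21 Å at the transition state. The finished product has a C1-N7 distance of 1.44 Å at the product end of the path.

Now to how far each bond has come, where bond orders are Wiberg bond orders in the IAO basis and charges are IAO charges. N7-N6 stands at 74% of its change in bond order at the transition state, C1-C8 stands at 51% of its change in bond order and C1-N7 stands at 34% of its change in bond order. In the same structure, the bond order of C1-C8 at the transition state, 0.47, is larger than that of N7-N6, 0.24. As for the sequence, along the path C1-N7 lags behind N7-N6. On average the three forming and breaking bonds stand at 53% of their change in bond order at the transition state, and the transition state is central.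

What happens to the charge on the two nitrogens as they part? For N6 the path opens with 0.17 e on N6 at the reactant end of the path and arrives at -0.12 e on N6 at the transition state. For N7 the same stretch runs from -0.47 e on N7 at the reactant end of the path to -0.32 e on N7 at the transition state.

That leaves the cost of the step. Unless something else is named, barriers are counted from the reactant at its lowest located minimum and given in free energy (harmonic, 1 atm), in the gas phase, at B3LYP-D3(BJ)/def2-SVP. The calculation gives a barrier of 29.7 kcal/mol in free energy (harmonic, 1 atm) above the reactant at its lowest located minimum at B3LYP-D3(BJ)/def2-SVP in the gas phase. And where does the step end? The two products come out with a -31.9 kcal/mol reaction energy in free energy (harmonic, 1 atm) between the separate, relaxed molecules of the two sides at B3LYP-D3(BJ)/def2-SVP in the gas phase.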